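The forecaster could see the two molecules and the bonds that change between them. It could see no number from any calculation, neither an energy nor a distance. The step it looked at is this: `[cH:11]1[cH:5][n:4][n:7][cH:9][n:8]1.COB(OC)[CH:3]=[CH2:10]>>COB(OC)[C@@H:3]1[C@H:9]2[N:7]=[N:4][C@H:5]([CH:11]=[N:8]2)[CH2:10]1`.

As drawn, from left to right, this step is a Diels-Alder reaction of an azine with an alkene or allene.

Partner A is `[cH:11]1[cH:5][n:4][n:7][cH:9][n:8]1`, which bears N4, C5, N7, N8, C9 and C11, and partner B is `[CH2:10]=[CH:3]B(OC)OC`, which bears C3 and C10.

What do the drawings themselves say? C5 and C9 stand across the six-membered ring from each other. C11 and N8 lie between them on one side, and N4 and N7 lie between them on the other. C9 is bonded to two nitrogens, N7 and N8, while C5 is bonded to one nitrogen, N4, and to C11. In partner B, C10 is the bare terminal carbon, and C3 carries the boron with its two methoxy groups. Two bonds form, C5-C10 and C9-C3, and C10 and C3 become a new bridge across the old ring. In the product N4-N7 rises to a double bond, C11-N8 rises to a double bond, and C10-C3 drops to a single bond.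

What barrier should such a step have? The forecaster reasoned that the ring with its three nitrogens would want electron density from the alkene. It reasoned that the alkene's occupied orbital and the ring's empty one would govern the step. The forecaster judged that the boron group would be no strong donor. It expected the empty orbital on boron to pull density toward itself and to weaken the alkene slightly as a donor. Building the new bridge should also cost energy. The forecaster inferred its figure for the barrier above the complex from these points.

How should the two new bonds compare? The forecaster thought that C10 would carry the larger coefficient of the alkene's donor orbital. It mistook C9 for the most electrophilic ring carbon, which in this triazine is C11, though C9 is the more electrophilic of the two that form the new bonds. These two pulls should act on different bonds. The forecaster expected C5-C10 to be the shorter of the two at the transition state. Both should still be far from their final lengths. The ring should be only partly deformed at that point. A significant fraction of bonding should be present all the same. The forecaster concluded that the transition state would be central.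

How long are the two new bonds at the saddle point? The optimised structure has a C5-C10 distance of 2.06 Å at the transition state. The forecast of 2.20 Å for C5-C10 is 0.14 Å longer than the calculated value and counts as a hit. The other forming bond comes to a C9-C3 distance of 2.19 Å. The forecast of 2.40 Å for C9-C3 is 0.21 Å longer than the calculated value. For scale, the path ends with a C5-C10 distance of 1.56 Å at the product end of the path and a C9-C3 distance of 1.57 Å.

How much energy does the step need? The level is B3LYP-D3(BJ)/def2-TZVP//B3LYP-D3(BJ)/def2-SVP in the gas phase, the energies are given in electronic energy and a barrier is counted from the complex of the two partners, unless something else is named. The energy of the saddle point can be split into what each partner pays and what the two win back from each other. The 23.9 kcal/mol of electronic energy to distort partner A, the 9.1 kcal/mol of electronic energy to distort partner B and the electronic interaction energy of -21.8 kcal/mol between them add up to the barrier of 11.2 kcal/mol in electronic energy above the separated molecules at B3LYP-D3(BJ)/def2-SVP in the gas phase. Next comes a barrier of 22.1 kcal/mol in electronic energy above the complex of the two partners at B3LYP-D3(BJ)/def2-TZVP//B3LYP-D3(BJ)/def2-SVP in the gas phase. The blind forecast of 21.0 kcal/mol for the barrier in electronic energy above the complex of the two partners at B3LYP-D3(BJ)/def2-TZVP//B3LYP-D3(BJ)/def2-SVP in the gas phase lies 1.1 kcal/mol under the calculated value and counts as a hit. The step as a whole comes with a -3.9 kcal/mol reaction energy in electronic energy between the minima at the two ends of the path at B3LYP-D3(BJ)/def2-TZVP//B3LYP-D3(BJ)/def2-SVP in the gas phase.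

Now the bonding at the saddle point. By bond order is meant the Wiberg bond order in the IAO basis, by charge the IAO charge, at B3LYP-D3(BJ)/def2-SVP. The two forming bonds show C5-C10 with a bond order of 0.45 at the transition state and C9-C3 with a bond order of 0.36. The two bonds headed for double-bond status carry N4-N7 with a bond order of 1.64 and C11-N8 with a bond order of 1.62. On the nitrogen side of the ring stand C5-N4 with a bond order of 1.21 and N7-C9 with a bond order of 1.22. On the other side stand C11-C5 with a bond order of 1.20 and C9-N8 with a bond order of 1.25. The double bond of partner B stands at C10-C3 with a bond order of 1.44.

What of the charge between the partners? Partner A has taken up 0.08 e of charge at the transition state, and partner B has given up 0.08 e of charge at the transition state.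

How far have the forming bonds come? C5-C10 has covered 47% of the way to its product bond order at the transition state, and C9-C3 has covered 39% of the way to its product bond order. The two forming bonds have made 43% of their change in bond order on average. The optimised saddle point also comes with a synchronicity of 0.91 at the transition state. Along the path the bonds change in one stage. What kind of transition state is this, then? The blind forecast that the transition state would be central holds: this is a central transition state. With the geometries unchanged, a better level, ωB97M-V/def2-TZVP, gives this step a reaction energy of -12.9 kcal/mol. ωB97M-V/def2-TZVP also gives this step a barrier of 21.8 kcal/mol above the complex of the two partners, though there it is not clearly the better level.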